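Start at the reactant end, with two separate molecules and every bond still as drawn. One partner is `C=CC[N+:7](=[CH2:3])[O-:6]`: an allyl group on N7, a methylene carbon C3 drawn with a double bond to N7, and O6 carrying the formal negative charge beside the positive nitrogen. The other is `N#C[C:2]#[C:5]C#N`, a triple bond between C2 and C5 with a cyano group on each end. The product is `C=CC[N:7]1[CH2:3][C:2](C#N)=[C:5](C#N)[O:6]1`, a five-membered ring in which N7, C3, C2, C5 and O6 follow one another round the ring, and both cyano groups are still in place on their carbons.

Reading the two drawings against each other gives the list of changes. C3-C2 forms and O6-C5 forms. C3-N7 drops to a single bond. C2-C5, a triple bond at the start, is a double bond in the ring. The allyl group and the cyano groups are spectators as drawn. At the transition state the reacting atoms form a ring of five atoms.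

That leaves the things a drawing cannot tell. How high is the climb? Where on the path does the top come? Do the two new bonds change as a pair, or does one run on its own? And does the path pause anywhere between the two ends?

Two conventions are needed for what comes next. For the bonds, bond orders are Wiberg bond orders in the IAO basis. For the energies, energies are given in electronic energy at B3LYP-D3(BJ)/def2-SVP in the gas phase, unless something else is named, and a barrier is counted from the complex of the two partners.

Now walk along the path and watch the two gaps that have to close, the carbon-carbon one and the oxygen-carbon one. At a point near the start of the stretch, 24% into the stretch of the path in which the bonds change, the electronic energy at B3LYP-D3(BJ)/def2-SVP in the gas phase stands at 6.7 kcal/mol above the complex of the two partners; C3-C2 is 2.50 Å long (bond order 0.14), O6-C5 is 2.21 Å long (0.18).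

The next thing to look for is the top of the hill. In the calculation, the transition state comes at 43% of the stretch of the path in which the bonds change. By another yardstick, judged by how far the bond changes have come, the transition state is early. The climb itself comes out as an 8.9 kcal/mol barrier in electronic energy above the complex of the two partners at B3LYP-D3(BJ)/def2-SVP in the gas phase. Single-point energies on the same geometries give a 9.9 kcal/mol barrier in electronic energy above the complex of the two partners at ωB97M-V/def2-TZVP//B3LYP-D3(BJ)/def2-SVP in the gas phase.

What about the two new bonds at that top? The computed bond orders say that C3-C2 and O6-C5 are about equally far along at the transition state. The midpoint of each bond's change can also be located on the path: C3-C2 is half changed at 57% of the stretch of the path in which the bonds change, and O6-C5 is half changed at 61% of that stretch.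

Is there a resting place anywhere along the way? As for the overall form, the path runs in one stage.

Past the top, the same two distances are again the ones to watch, now alongside the energy on the product side. There, 76% into the stretch of the path in which the bonds change, the electronic energy at B3LYP-D3(BJ)/def2-SVP in the gas phase stands at 8.0 kcal/mol below the complex of the two partners; C3-C2 is 1.80 Å long (bond order 0.76), O6-C5 is 1.68 Å long (0.76).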